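A: In `CC[C:4]1=[CH:3][C@@H:6](C)[C:9](=[O:2])[CH2:5]1` the ring has five atoms. C9 carries the carbonyl oxygen O2 and sits between C6 and C5. C6 bears a methyl group and a hydrogen, and C5 is a methylene. C4 bears an ethyl group and is double-bonded to C3, which links back to C6.

B: What has to change?

A: C6-C9 and C5-C9 break. C9 departs with O2 as carbon monoxide. C6-C3 rises to a double bond, C4-C5 rises to a double bond, C9-O2 rises to a triple bond, and C3-C4 drops to a single bond. What remains is a chain of four carbons, C5, C4, C3 and C6, with two double bonds. The ethyl group stays on C4 and the methyl group stays on C6.

B: Where is the fork, if both paths change the same bonds?

A: It lies in the geometry of the new double bond between C3 and C6. One path ends in the Z-alkene `C=C(/C=C\C)CC`, the other in the E-alkene `C=C(/C=C/C)CC`. The bonds that change are the same on both, and the paths go by these two names.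

B: What did the forecaster make of the drawings?

A: The forecaster reasoned that the methyl group on C6 would swing toward the forming diene on the way to the Z-alkene and away from it on the way to the E-alkene. It reasoned that a methyl turned inward would be pushed toward C5 and its hydrogens. It argued that this push should already be felt at the transition state. It thought that a methyl group would offer no lone pair or empty orbital to favour inward rotation. The forecaster expected that the E-alkene path would have the lower barrier. It also guessed a figure for the gap between the two barriers. Unless something else is named, an energy here is an electronic energy at ωB97M-V/def2-TZVP on geometries from B3LYP-D3(BJ)/def2-SVP in the gas phase, and a barrier is counted from the reactant at its lowest located minimum. On the direction, the blind forecast that the E-alkene path would have the lower barrier holds: the barrier in electronic energy above the reactant at its lowest located minimum at ωB97M-V/def2-TZVP//B3LYP-D3(BJ)/def2-SVP in the gas phase on the Z-alkene path, 60.6 kcal/mol, is higher than that on the E-alkene path, 55.6 kcal/mol. The blind forecast of 3.0 kcal/mol for the gap by which the E-alkene path would lie below the other, both barriers taken in electronic energy above the reactant at its lowest located minimum at ωB97M-V/def2-TZVP//B3LYP-D3(BJ)/def2-SVP in the gas phase, came out 2.0 kcal/mol too small, which counts as a hit.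

B: What does that come to for the pair?

A: The E-alkene path is favoured over the Z-alkene path, of the paths computed, and the barrier in electronic energy above the reactant at its lowest located minimum at ωB97M-V/def2-TZVP//B3LYP-D3(BJ)/def2-SVP in the gas phase of the E-alkene path lies 5.0 kcal/mol below that of the Z-alkene path.

B: Is there a second energy to set beside these?

A: The barrier in electronic energy above the reactant at its lowest located minimum at B3LYP-D3(BJ)/def2-SVP in the gas phase on the Z-alkene path, 57.4 kcal/mol, is higher than that on the E-alkene path, 52.8 kcal/mol.

B: And the products against the reactant?

A: The reaction energy in electronic energy between the separate, relaxed molecules of the two sides at ωB97M-V/def2-TZVP//B3LYP-D3(BJ)/def2-SVP in the gas phase on the E-alkene path, 24.3 kcal/mol, is lower than that on the Z-alkene path, 27.2 kcal/mol.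

B: Now the saddle points themselves. What do the two have in common?

A: By bond order is meant the Wiberg bond order in the IAO basis, at B3LYP-D3(BJ)/def2-SVP. By that measure, the two paths are about the same in the mean share of their change in bond order that the two breaking bonds have made and the synchronicity, all at the transition state.

B: Then let us spend the words on what differs. Take the two breaking bonds, one path at a time.

A: C6-C9 at the Z-alkene transition state, 2.11 Å, is shorter than C5-C9, 2.19 Å. C6-C9 at the E-alkene transition state, 2.15 Å, is longer than C5-C9, 2.10 Å.

B: How do those two bonds stand in bond-order terms on the E-alkene path?

A: At the E-alkene transition state, C6-C9 and C5-C9 are about equally far along.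

B: And bond by bond across the pair?

A: C6-C9 at the Z-alkene transition state, 2.11 Å, is shorter than that bond at the E-alkene transition state, 2.15 Å. C5-C9 at the E-alkene transition state, 2.10 Å, is shorter than that bond at the Z-alkene transition state, 2.19 Å.

B: Does the C5-C9 distance at the transition state go with the barrier in this pair?

A: In this pair the lower barrier in electronic energy above the reactant at its lowest located minimum at ωB97M-V/def2-TZVP//B3LYP-D3(BJ)/def2-SVP in the gas phase goes with the shorter C5-C9 distance at the transition state.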